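Start with what hangs on the reacting atoms. The azide `C[N:3]=[N+:2]=[N-:8]` carries a methyl group on N3, at one end of its chain of three nitrogens; N2 in the middle bears the formal positive charge, and N8 at the other end bears the formal negative charge and has no substituent. The alkyne `Fc1ccccc1[C:6]#[CH:5]` is a terminal one: C5 carries a hydrogen, and C6 carries a benzene ring with a fluorine on the ring carbon next to the one bonded to C6. The whole step as drawn is `C[N:3]=[N+:2]=[N-:8].Fc1ccccc1[C:6]#[CH:5]>>C[n:3]1[n:2][n:8][c:6](-c2ccccc2F)[cH:5]1`. As drawn, from left to right, this step is a 1,3-dipolar cycloaddition of an azide to an alkyne. Two bonds form: N3-C5 and N8-C6. The product `C[n:3]1[cH:5][c:6](-c2ccccc2F)[n:8][n:2]1` is a triazole, a ring of five atoms, three of them nitrogen and two carbon. In that ring C5, with its hydrogen, stands between N3 with the methyl group and C6 with the fluorinated benzene ring. The triple bond C5-C6 of the alkyne becomes a ring bond, and N3-N2 and N2-N8, both drawn double in the azide, become ring bonds as well. The product carries no formal charges. A solvent model enters by single points alone, on the geometries optimised in the gas phase; barriers are told in electronic energy, at B3LYP-D3(BJ)/def2-SVP; each barrier stands above the separated molecules. From the gas phase to a conductor-like polarizable continuum model of toluene this step's barrier goes from 14.9 kcal/mol to 15.7 kcal/mol, a shift of +0.8 kcal/mol with the change of medium. Among the steps counted for the class, 486 in all, the barrier shifts by a median of +1.1 kcal/mol, in eight of ten steps by +0.6 kcal/mol to +1.7 kcal/mol; this step belongs to those counted and lies within that span. As for a further step of this class, the barrier in the conductor-like model of toluene is estimated as the one in the gas phase plus 1.1 kcal/mol; the margin on that is 0.6 kcal/mol (so far does the span reach from its median); that margin is on the change of medium alone; with 0.6 kcal/mol of margin on 1.1 kcal/mol, eight cases of ten share the sign of the shift, while its size runs from +0.6 kcal/mol to +1.7 kcal/mol. Worked through for this step, 14.9 kcal/mol plus 1.1 kcal/mol equals 16.0 kcal/mol; in the conductor-like model of toluene the calculation finds 15.7 kcal/mol, a distance of 0.3 kcal/mol, inside the margin; had nothing been added, 0.8 kcal/mol would lie between the two.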